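As drawn, the difluoromethyl member of this pair is `C[C:6](=[O:4])[C:10](C(F)F)=[C:3]=[O:5].C[C:8]#[CH:9]>>C[c:6]1[o:4][c:8](C)[cH:9][c:3](=[O:5])[c:10]1C(F)F`. In `C[C:6](=[O:4])[C:10](C(F)F)=[C:3]=[O:5]` the carbon C10 carries three things: the ketene carbon C3, the acetyl carbon C6 and the difluoromethyl group. The methoxymethyl member starts from `COC[C:10](=[C:3]=[O:5])[C:6](C)=[O:4]`, and the group on C10 is the one difference between the two. The partner in both is the alkyne `C[C:8]#[CH:9]`, in which C8 carries the methyl group and C9 the hydrogen. The two new bonds are O4-C8 and C3-C9, and the product `C[c:8]1[cH:9][c:3](=[O:5])[c:10](C(F)F)[c:6](C)[o:4]1` has a six-membered ring. The varied group therefore stands on an atom that forms no new bond of its own, next to C3 and next to C6.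

The forecaster reasoned that the difluoromethyl group on C10 would pull density out of the diene system. It reasoned that C3 would become a more electrophilic site. It also reasoned that the electron demand would run from the alkyne toward the ketene, so a withdrawing group at C10 should tighten the orbital match and lower the barrier. The methoxymethyl group was thought to be close to electronically neutral at that position. The forecaster expected the difluoromethyl member to have the lower barrier, and it guessed a size for the gap between the two.

Unless something else is named, an energy here is an electronic energy at ωB97M-V/def2-TZVP on geometries from B3LYP-D3(BJ)/def2-SVP in the gas phase, and a barrier is counted from the separated molecules. On the ranking of the two members, the blind forecast that the difluoromethyl member would have the lower barrier holds: the barrier in electronic energy above the separated molecules at ωB97M-V/def2-TZVP//B3LYP-D3(BJ)/def2-SVP in the gas phase for the methoxymethyl member, 20.3 kcal/mol, is higher than that for the difluoromethyl member, 18.1 kcal/mol. The blind forecast of 2.0 kcal/mol for the gap by which the difluoromethyl member would lie below the other, both barriers taken in electronic energy above the separated molecules at ωB97M-V/def2-TZVP//B3LYP-D3(BJ)/def2-SVP in the gas phase, came out 0.2 kcal/mol too small, which counts as a hit. The barrier in electronic energy above the separated molecules at ωB97M-V/def2-TZVP//B3LYP-D3(BJ)/def2-SVP in the gas phase of the difluoromethyl member lies 2.2 kcal/mol below that of the methoxymethyl member.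

How far has each new bond come at each transition state? The bond orders are of Wiberg's kind, in the IAO basis and the charges are IAO charges, at B3LYP-D3(BJ)/def2-SVP. The group on C10 stands next to C3, one end of the new bond C3-C9, and the partner to set beside that bond is O4-C8. At the transition state of the difluoromethyl member, O4-C8 is less advanced than C3-C9, and at the transition state of the methoxymethyl member, O4-C8 is less advanced than C3-C9. Along the path as a whole, the transition state is early in both members. Set side by side, the two members are about the same in the share of its change in bond order that O4-C8 has made, the share of its change in bond order that C3-C9 has made, the charge on O4, the charge on C3, the charge on C8 and the charge on C9, all at the transition state.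

The step ends in the ring product, and the reaction energy in electronic energy between the separate, relaxed molecules of the two sides at ωB97M-V/def2-TZVP//B3LYP-D3(BJ)/def2-SVP in the gas phase for the difluoromethyl member, -60.9 kcal/mol, is lower than that for the methoxymethyl member, -59.2 kcal/mol. The same two transition states allow one further comparison: the barrier in electronic energy above the separated molecules at B3LYP-D3(BJ)/def2-SVP in the gas phase for the methoxymethyl member, 13.4 kcal/mol, is higher than that for the difluoromethyl member, 11.5 kcal/mol.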